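`[CH2:7]=[N+:6]=[N-:8].C[Si](C)(C)[C:1](C)=[CH2:2]>>C[Si](C)(C)[C:1]1(C)[CH2:7][N:6]=[N:8][CH2:2]1`

`[CH2:7]=[N+:6]=[N-:8].C[C:1]([N+](=O)[O-])=[CH2:2]>>C[C:1]1([N+](=O)[O-])[CH2:7][N:6]=[N:8][CH2:2]1`

One class holds both reactions shown: taken from left to right as drawn, either one is a 1,3-dipolar cycloaddition of a diazo compound to an alkene.

A single group separates the two structures: where the trimethylsilyl member has a trimethylsilyl group, the nitro member has a nitro group. The left-hand side of each reaction holds two separate molecules. One is the diazo compound, a chain of C7, N6 and N8 with a formal positive charge on N6 and a formal negative charge on N8. The other is the alkene, with a double bond between C1 and C2; C1 carries a methyl group and the changed group, and C2 is a methylene end. The right-hand side of each reaction holds one molecule, a five-membered ring of C1, C7, N6, N8 and C2. Its new bonds are C7-C1 and N8-C2, which join both ends of the diazo chain to the alkene carbons. C1-C2 drops to a single bond, C7-N6 drops to a single bond, and the formal charges on N6 and N8 are gone. The changed group stands directly on C1, an atom whose bonds change: on the left-hand side C1 is a carbon of the double bond, on the right-hand side a ring carbon bonded to C2 and C7.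

Lower means further towards the negative; at 1.0 kcal/mol or less apart, two reaction energies are too close to call; the structures of reactants and products were optimised once, at B3LYP-D3(BJ)/def2-SVP, and both levels use them; both reaction energies are defined alike: the difference between the separate, relaxed molecules of the two sides, with the left-hand side subtracted; neither the kind of energy nor the medium changes: each number is an electronic reaction energy in the gas phase.

At B3LYP/def2-SVP the reaction energy of the trimethylsilyl member is -24.6 kcal/mol and that of the nitro member -27.2 kcal/mol; the difference comes to 2.6 kcal/mol, and the lower value belongs to the nitro member.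

At B3LYP-D3(BJ)/def2-SVP the trimethylsilyl member shows a reaction energy of -32.1 kcal/mol, the nitro member one of -33.1 kcal/mol, 1.0 kcal/mol from each other: no lower member is named.

Subtracting the trimethylsilyl member's reaction energy from the nitro member's gives the energy of a formal exchange: the nitro member's reaction forwards, the trimethylsilyl member's backwards.

The step from B3LYP/def2-SVP to B3LYP-D3(BJ)/def2-SVP changes the reaction energy of the trimethylsilyl member by -7.5 kcal/mol and that of the nitro member by -5.9 kcal/mol; the difference reads -2.6 kcal/mol at B3LYP/def2-SVP and -1.0 kcal/mol at B3LYP-D3(BJ)/def2-SVP and so changes by 1.6 kcal/mol.

In this class, where 132 pairs of 150 reactions are counted, the median sizes are 6.6 kcal/mol for the shift of a reaction energy and 0.5 kcal/mol for the change of a difference; in eight pairs out of ten the change stays at 1.1 kcal/mol or less; for the 91 pairs that can be ranked at B3LYP/def2-SVP, the ranking at B3LYP-D3(BJ)/def2-SVP is the same in 80, reversed in none and too close to call in 11; that count includes this pair.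

If the pair is a new one of this class, carry the difference at B3LYP/def2-SVP over unchanged; eight times out of ten the difference at B3LYP-D3(BJ)/def2-SVP lies within 1.1 kcal/mol of that; in 80 of the 91 ranked pairs the lower member stays the same; one reaction energy alone shifts by 6.6 kcal/mol in the median, at least double the 0.5 kcal/mol of a difference; whether either level is right in itself, these counts do not say.

For this pair the rule is off by 1.6 kcal/mol, a miss outside the 1.1 kcal/mol that covers eight pairs in ten; and a ranking is possible at B3LYP/def2-SVP (the nitro member lower) but not at B3LYP-D3(BJ)/def2-SVP.

How often such an estimate holds was counted on some computed cases of the class; for further cases it may hold less often.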